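Here is today's case on the board, class: `N#Cc1cccc([N:5]=[N+:2]=[N-:6])c1.C/[CH:3]=[CH:7]/OC(F)(F)F>>C[C@H:3]1[N:5](c2cccc(C#N)c2)[N:2]=[N:6][C@@H:7]1OC(F)(F)F`. What comes to mind first on seeing these structures? The forecaster reasoned that the azide would act as a three-atom unit across N5, N2 and N6 and that the alkene would supply the two-carbon part. The step drawn here, read from left to right, is a 1,3-dipolar cycloaddition of an azide to an alkene. Partner A is `N#Cc1cccc([N:5]=[N+:2]=[N-:6])c1`, which bears N2, N5 and N6, and partner B is `C/[CH:3]=[CH:7]/OC(F)(F)F`, which bears C3 and C7.

Before you follow the reasoning any further, look at the drawing. The aryl ring with its cyano group stands on N5, the methyl group on C3 and the trifluoromethoxy group on C7. N5-C3 forms and N6-C7 forms, so a ring of five atoms closes in the product.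

What would somebody make of those groups with only the drawing to go on? The forecaster reasoned that the cyano group would make the azide electron-poor. It reasoned that the alkene would then donate into the azide. The trifluoromethoxy group was thought to be only a weak donor, and the methyl group was thought to be a mild one. From this the forecaster concluded that the two forming bonds should be fairly balanced. It judged their lengths from the typical geometries of such transition states.

Where on the path would the saddle point lie? The forecaster pictured the ring geometry midway between the separated reactants and the product, so it concluded that the transition state should be central. And how high would the climb be? The forecaster reasoned that an azide meeting a weakly activated alkene would face a real climb, and it reasoned that two molecules losing translational and rotational freedom would add an entropic cost on top.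

Now you leave the forecast and open the calculation. The path has a single stage. Start with the contact at the aryl-bearing nitrogen. The optimised structure has an N5-C3 distance of 2.14 Å at the transition state. The forecast of 2.26 Å for N5-C3 is 0.12 Å longer than the calculated value and counts as a hit. And the other contact? Here the saddle point has an N6-C7 distance of 2.11 Å. For this pair of atoms, the forecast of 2.14 Å for N6-C7 is 0.03 Å longer than the calculated value and counts as a hit. Compare the far end of the reaction, where you find an N5-C3 distance of 1.47 Å at the product end of the path and an N6-C7 distance of 1.48 Å.

Next you need a yardstick for the electrons: charges are IAO charges and bond orders are Wiberg bond orders in the IAO basis, at B3LYP-D3(BJ)/def2-SVP. How far have the forming bonds come? The saddle point shows N5-C3 with a bond order of 0.32 at the transition state and N6-C7 with a bond order of 0.37. The other bonds among the reacting atoms show N5-N2 with a bond order of 1.37, C3-C7 with a bond order of 1.48 and N2-N6 with a bond order of 2.09. Put as progress, N5-C3 stands at 34% of its change in bond order, and N6-C7 stands at 38% of its change in bond order. On average the two forming bonds stand at 36% of their change in bond order, and the calculation reports a synchronicity of 0.95 at the transition state. The blind forecast that the transition state would be central does not hold: the transition state is early.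

What about the flow of charge? Begin with the frontier orbitals: the gap from the HOMO of partner A to the LUMO of partner B at B3LYP-D3(BJ)/def2-SVP, 7.1 eV, is larger than the gap from the HOMO of partner B to the LUMO of partner A at B3LYP-D3(BJ)/def2-SVP, 5.0 eV. At the saddle point, partner B has given up 0.10 e of charge at the transition state, and partner A has taken up 0.10 e of charge at the transition state.

That leaves the energies, and you need one convention for them: unless the sentence names something else, read every energy as free energy (harmonic, 1 atm) at ωB97M-V/def2-TZVP on geometries from B3LYP-D3(BJ)/def2-SVP in the gas phase and every barrier as measured from the separated molecules. Where does the step end up? The two sides are separated by a reaction energy of -14.1 kcal/mol at ωB97M-V/def2-TZVP//B3LYP-D3(BJ)/def2-SVP in the gas phase, in free energy (harmonic, 1 atm), between the separate, relaxed molecules of the two sides. What goes into the climb? Bending the partners costs energy, and their contact pays some of it back: the 24.1 kcal/mol of electronic energy to distort partner A, the 10.6 kcal/mol of electronic energy to distort partner B and the electronic interaction energy of -19.0 kcal/mol between them add up to the barrier of 15.7 kcal/mol in electronic energy above the separated molecules at B3LYP-D3(BJ)/def2-SVP in the gas phase. How high is the climb in free energy across the methods? The barrier in free energy (harmonic, 1 atm) above the separated molecules in the gas phase, always with the saddle point and the minima on both sides as optimised at B3LYP-D3(BJ)/def2-SVP, comes to 30.2 kcal/mol at B3LYP-D3(BJ)/def2-SVP, 35.1 kcal/mol at M06-2X/6-311+G(d,p), 33.3 kcal/mol at M06-2X/6-31G(d), 34.7 kcal/mol at ωB97X-D/def2-SVP and 36.8 kcal/mol at ωB97M-V/def2-TZVP. The blind forecast of 28.5 kcal/mol for the barrier in free energy (harmonic, 1 atm) above the separated molecules at ωB97M-V/def2-TZVP//B3LYP-D3(BJ)/def2-SVP in the gas phase lies 8.3 kcal/mol under the calculated value.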